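In `[CH:9]#[N+:6][CH2-:2].FC(F)(F)c1ccc([C:1]#[CH:8])cc1>>FC(F)(F)c1ccc([C:1]2=[CH:8][CH:9]=[N:6][CH2:2]2)cc1`, an aryl ring sits on C1 and a single hydrogen on C8, while C9 carries one hydrogen and C2 carries two. As drawn, from left to right, this step is a 1,3-dipolar cycloaddition of a nitrile ylide to an alkyne. The nitrile ylide is a chain of three heavy atoms, C9, N6 and C2. C9 is joined to N6 by a triple bond, and N6 to C2 by a single bond. N6 bears a positive formal charge and C2, the methylene end, a negative one, which leaves the molecule neutral overall. The alkyne is a terminal one, with C1 and C8 as its two triple-bonded carbons. Its aryl ring is a benzene ring with a trifluoromethyl group para to C1. The reacting atoms of the ylide are the two ends of its chain, C9 and C2, and those of the alkyne are C8 and C1. Two bonds form. C9-C8 forms between the two carbons that carry one hydrogen each, and C2-C1 forms between the methylene end and the carbon that holds the aryl ring. A five-membered ring closes, running from C1 through C8, C9, N6 and C2 and back to C1. The triple bond C8-C1 of the alkyne is drawn as a double bond in this ring, and the carbon-nitrogen triple bond of the ylide is drawn as a double bond too. The product carries no formal charges. The zero of every barrier is the separated molecules; the barriers told here are electronic energies, all at B3LYP-D3(BJ)/def2-SVP; every structure stays as optimised in the gas phase; a solvent model changes the energy alone. For this step a barrier of 4.7 kcal/mol in the gas phase stands beside one of 6.4 kcal/mol in a conductor-like polarizable continuum model of acetonitrile, and the shift is +1.7 kcal/mol. Looking at all 305 counted steps of this class, the median shift of the barrier is +1.8 kcal/mol; eight of ten lie between +1.1 kcal/mol and +2.6 kcal/mol; this step is one of the counted; it lies within that span. Where a further step of this class comes in, the class's rule gives that step's barrier in the conductor-like model of acetonitrile as the one in the gas phase plus 1.8 kcal/mol, plus or minus 0.8 kcal/mol, the farthest that the span runs from its median; the margin is as wide as the shift scatters in the class and says nothing of a model's accuracy. Worked through for this step, 4.7 kcal/mol plus 1.8 kcal/mol equals 6.5 kcal/mol; the barrier computed in the conductor-like model of acetonitrile is 6.4 kcal/mol; the two lie 0.1 kcal/mol apart, inside the margin; had nothing been added, 1.7 kcal/mol would lie between the two.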